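Which bonds have to be made, and which broken, in `CC(=O)[N-:8][N+:2](C)=[CH2:3].N#CC[CH:5]=[CH2:9]>>CC(=O)[N:8]1[N:2](C)[CH2:3][C@@H:5](CC#N)[CH2:9]1`?

As drawn, from left to right, this step is a 1,3-dipolar cycloaddition of an azomethine imine to an alkene.

Two bonds form, C3-C5 and N8-C9, and no bond breaks outright. C3-N2 drops to a single bond. C5-C9 drops to a single bond as well.

What does each molecule on the left bring to these bonds? The azomethine imine `[CH2:3]=[N+:2](C)[N-:8]C(C)=O` is neutral overall, with formal charges on its two bonded nitrogens: N8 is negative and N2 is positive. N8 bears an acetyl group, N2 bears a methyl group, and C3 is a methylene end. The alkene `[CH2:9]=[CH:5]CC#N` has C9 as its methylene end, and C5 bears the cyanomethyl group.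

Which end of the alkene meets which end of the azomethine imine? The substituted carbon C5 is the partner of the methylene carbon C3, and the alkene's methylene end C9 is the partner of the acetyl-bearing nitrogen N8.

What stands on the right? The product `CC(=O)[N:8]1[CH2:9][C@H:5](CC#N)[CH2:3][N:2]1C` is a single neutral molecule, built on a saturated five-membered ring that contains two bonded nitrogens. The formal charges of N8 and N2 are gone. C5 is now a stereocentre, and the product is drawn with one configuration there.

A single level serves throughout, B3LYP-D3(BJ)/def2-SVP in the gas phase, for geometries and harmonic frequencies too; throughout this class two molecules become one; both reaction energies are differences between the separate, relaxed molecules of the two sides, product side less reactant side. This step's reaction energy: -47.6 kcal/mol in electronic energy, -42.7 kcal/mol with zero-point energy; the correction is +4.9 kcal/mol. Zero-point energy is what vibrations hold even at absolute zero; one molecule made from two has more vibrations than the two had together. For the 22,029 computed steps of whatever class in which two molecules become one, the largest with 28 non-hydrogen atoms, the middle one of the corrections is +4.5 kcal/mol; four in five stay between +3.4 kcal/mol and +5.6 kcal/mol; without a class to go by, the estimate is the electronic reaction energy plus 4.5 kcal/mol, give or take 1.1 kcal/mol. That margin comes from the classes counted, most of them cycloadditions, and holds less often outside them. Set apart as this class, 238 counted steps show a median correction of +4.7 kcal/mol, with +4.3 kcal/mol to +5.1 kcal/mol for four in five; this step's own correction lies inside that range. The reaction energy with zero-point energy of a further step of this class is estimated by its electronic reaction energy plus 4.7 kcal/mol, the margin being 0.4 kcal/mol (how far that range reaches from its median); the margins told here describe the correction's spread, not the reaction energy's accuracy. The coarser rule, worked on this step, gives -43.1 kcal/mol where the calculation has -42.7 kcal/mol: 0.4 kcal/mol apart, inside the coarser rule's margin of 1.1 kcal/mol. By the class's median, -47.6 kcal/mol plus 4.7 kcal/mol, the estimate for this step is -42.9 kcal/mol: a gap of 0.2 kcal/mol to the computed -42.7 kcal/mol, inside the class's margin of 0.4 kcal/mol; of the two the class's rule lands nearer.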